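Question: for the two reactions drawn below, which bonds change in each, and how high is each barrier in each of five kinds of energy?

The first reaction is `C[C@H](CC[CH3:11])[C:1]#[N:7]>>C[C@@H]1CC[CH2:11]/[C:1]1=[N:7]\[H]`. C1 is the carbon of a cyano group and N7 is its nitrogen, joined to C1 by a triple bond. C1 hangs on a stereocentre that also bears a methyl group and a three-carbon chain. C11 is the end carbon of that chain, a methyl carbon in the molecule as drawn, and H11 is one of its hydrogens. The reactant `C[C@H](CC[CH3:11])[C:1]#[N:7]` is an open-chain nitrile built of carbon, hydrogen and one nitrogen.

The second reaction is `O=[CH:14][NH:3][CH2:9][CH2:10][OH:2]>>[NH:3]=[CH2:9].O=[CH2:14].[O:2]=[CH2:10]`. C14 is the carbon of a formyl group, double-bonded to an unlabelled oxygen and carrying one hydrogen. N3 is the amide nitrogen next to it, with one hydrogen of its own. C9 is the methylene carbon on N3, C10 the methylene carbon next along the chain, O2 the hydroxyl oxygen on C10, and H2 the hydrogen on O2. The reactant is a formamide whose nitrogen carries a hydroxyethyl group.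

In the nitrile two bonds form and one breaks. C11-C1 forms and joins the chain end to the cyano carbon; N7-H11 forms and places the hydrogen on nitrogen; C11-H11 breaks. C1-N7 drops from triple to double. The product `C[C@@H]1CC[CH2:11]/[C:1]1=[N:7]\[H]` is a five-membered carbocycle made of C1, C11, two unlabelled methylene carbons and the methyl-bearing stereocentre, with an imine group standing outside the ring on C1. At the transition state the reacting atoms C11, H11, N7 and C1 form a ring of four atoms.

In the formamide one bond forms and three break. C14-H2 forms; O2-H2 breaks, C10-C9 breaks and N3-C14 breaks. O2-C10 rises to a double bond and C9-N3 rises to a double bond. H2 leaves the hydroxyl oxygen and arrives on the formyl carbon. What remains are three molecules: the imine `[NH:3]=[CH2:9]` from N3 and C9, formaldehyde `O=[CH2:14]` from C14 with the former H2, and a second formaldehyde `[O:2]=[CH2:10]` from O2 and C10. At the transition state the reacting atoms C14, N3, C9, C10, O2 and H2 form a ring of six atoms.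

Read side by side, both reactions start from one open-chain molecule that holds a carbon-nitrogen bond, and both end with a carbon-nitrogen double bond that carries a hydrogen on nitrogen. In both a hydrogen travels across a ring of reacting atoms from one heavy atom to another. The differences are several. In the first reaction the hydrogen leaves a carbon and lands on nitrogen, while in the second reaction it leaves an oxygen and lands on carbon. The first reaction makes a carbon-carbon bond and a ring; the second reaction cuts a carbon-carbon bond and a carbon-nitrogen bond and leaves no ring. The first reaction's molecule has a stereocentre and no oxygen; the second reaction's has two oxygens and no stereocentre. The ring sizes at the transition state, four atoms and six atoms, differ too. As for the count of molecules, the second reaction turns one molecule into three, the first reaction one into one; in both a hydrogen is among the atoms whose bonds form or break.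

How high is each barrier?

The level is ωB97M-V/def2-TZVP on geometries from B3LYP-D3(BJ)/def2-SVP in the gas phase throughout; each barrier is counted from the minimum at the reactant end of the path. Temperature 298.15 K; zero-point and thermal terms from the frequencies at B3LYP-D3(BJ)/def2-SVP. The first reaction's barrier in kcal/mol: electronic energy 94.2; with zero-point energy 90.3; enthalpy 89.7; free energy (harmonic, 1 atm) 91.3; free energy (low modes after Grimme, 1 M) 91.1. The second reaction's barrier in kcal/mol: electronic energy 94.8; with zero-point energy 88.6; enthalpy 88.6; free energy (harmonic, 1 atm) 88.9; free energy (low modes after Grimme, 1 M) 88.7.

What does the zero-point energy do to each barrier? In the calculation adding zero-point energy moves the second reaction's barrier by -6.2 kcal/mol and the first reaction's by -3.9 kcal/mol: the second reaction's step is the lower by 2.3 kcal/mol. And what comes with the step to the harmonic free energy? Computed for this pair, going from enthalpy to free energy (harmonic, 1 atm) moves the first reaction's barrier by +1.6 kcal/mol and the second reaction's by +0.3 kcal/mol: the first reaction's step is the higher by 1.3 kcal/mol. Where do the two zero-point steps stand among those of other computed reactions of their kinds? Among the 5,363 computed reactions in which one molecule stays one the zero-point step has a median of -2.2 kcal/mol and its first and last tenth at -3.9 kcal/mol and -0.9 kcal/mol: the first reaction's, -3.9 kcal/mol, lies between these two tenths. -6.2 kcal/mol is the second reaction's zero-point step; the 1,588 computed reactions in which one molecule ends as more have a median of -4.2 kcal/mol, with the first tenth at -6.1 kcal/mol and the last at -2.3 kcal/mol: it lies below the first. Does the change of standard state touch either barrier? From 1 atm to 1 M neither free-energy barrier moves: in each reaction one species becomes one saddle point. Where does that leave the two barriers side by side? At the end of the walk the two barriers, within 1.0 kcal/mol of each other in electronic energy, lie 2.4 kcal/mol apart in free energy (low modes after Grimme, 1 M), the first reaction's the higher. How common is this among pairs of the kind? Here the zero-point step is the lower for the reaction whose molecule ends as more, as in 73 of 100 pairs of this kind.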